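`CC[C:8]([CH:9]=[CH2:1])=[CH2:7].CC(=O)OC[CH:4]=[O:5]`

Ethyl group on C8, acetoxymethyl group on C4: those are the two groups to keep in view in `CC[C:8]([CH:9]=[CH2:1])=[CH2:7].CC(=O)OC[CH:4]=[O:5]>>CC[C:8]1=[CH:9][CH2:1][O:5][C@@H:4](COC(C)=O)[CH2:7]1`. C7 and C1 are bare methylene ends of the diene, C9 carries one hydrogen, and C8 links the two carbon-carbon double bonds. C4 is an aldehyde carbon with O5 doubly bonded to it, and the ester oxygen stands one methylene away from C4.

The step drawn here, read from left to right, is a hetero-Diels-Alder reaction of a diene with a heterodienophile.

Reading the bonds off the drawing: two bonds form, C7-C4 and C1-O5. C4-O5 drops to a single bond. C7-C8 and C9-C1 each drop to a single bond, and C8-C9 rises to a double bond. The product has a six-membered ring holding O5, with the ethyl group still on C8 and the acetoxymethyl group still on C4.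

The saddle point and the minima on both sides were optimised at B3LYP-D3(BJ)/def2-SVP, and every other level here is a single point on those geometries. At the saddle point the reacting atoms form a ring of six atoms, and the shape is endo, with acetoxymethyl as the reference group.

Open questions for these notes: how high does the saddle point lie, what does the whole step come to, and how far do those numbers differ from level to level?

Here the level is B3LYP-D3(BJ)/def2-SVP in the gas phase, energies are told in electronic energy and a barrier is measured from the separated molecules, save where something else is named. For the barrier, the calculation gives a 16.0 kcal/mol barrier at B3LYP-D3(BJ)/def2-SVP in the gas phase, in electronic energy, above the separated molecules. From reactants to product, the step comes out at a -30.3 kcal/mol reaction energy at B3LYP-D3(BJ)/def2-SVP in the gas phase, in electronic energy, between the separate, relaxed molecules of the two sides.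

Now the single points. Two of the levels share a name for the method and differ in basis set, so I take that pair in sequence. The first of the pair assigns this step a 21.2 kcal/mol barrier at M06-2X/6-311+G(d,p)//B3LYP-D3(BJ)/def2-SVP in the gas phase, in electronic energy, above the separated molecules. Its figure for reactants to product is a -30.1 kcal/mol reaction energy at M06-2X/6-311+G(d,p)//B3LYP-D3(BJ)/def2-SVP in the gas phase, in electronic energy, between the separate, relaxed molecules of the two sides. How large is the shift against the geometry's own level? Set against B3LYP-D3(BJ)/def2-SVP, M06-2X/6-311+G(d,p)//B3LYP-D3(BJ)/def2-SVP raises the barrier, counted from the separated molecules, by 5.2 kcal/mol; both barriers are in electronic energy in the gas phase.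

Same method, second basis set: here the step has a 22.7 kcal/mol barrier at M06-2X/def2-TZVP//B3LYP-D3(BJ)/def2-SVP in the gas phase, in electronic energy, above the separated molecules. Reactants to product then stands at a -29.3 kcal/mol reaction energy at M06-2X/def2-TZVP//B3LYP-D3(BJ)/def2-SVP in the gas phase, in electronic energy, between the separate, relaxed molecules of the two sides. And the shift for this one? Set against B3LYP-D3(BJ)/def2-SVP, M06-2X/def2-TZVP//B3LYP-D3(BJ)/def2-SVP raises the barrier, counted from the separated molecules, by 6.7 kcal/mol; both barriers are in electronic energy in the gas phase.

One level remains, with another functional. On the same structures it yields a 17.3 kcal/mol barrier at PBE0-D3(BJ)/def2-TZVP//B3LYP-D3(BJ)/def2-SVP in the gas phase, in electronic energy, above the separated molecules. The step from reactants to product comes to a -32.4 kcal/mol reaction energy at PBE0-D3(BJ)/def2-TZVP//B3LYP-D3(BJ)/def2-SVP in the gas phase, in electronic energy, between the separate, relaxed molecules of the two sides. Last entry for these notes, its shift: set against B3LYP-D3(BJ)/def2-SVP, PBE0-D3(BJ)/def2-TZVP//B3LYP-D3(BJ)/def2-SVP raises the barrier, counted from the separated molecules, by 1.3 kcal/mol; both barriers are in electronic energy in the gas phase.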